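`COC(=O)[C:5](/[CH:6]=[CH:10]\[CH:3]=[CH2:1])=[CH:7]/[CH:9]=[CH2:8]`

The one bond you have to make here is C1-C8, and it joins the two ends of this chain: `COC(=O)[C:5](/[CH:6]=[CH:10]\[CH:3]=[CH2:1])=[CH:7]/[CH:9]=[CH2:8]>>COC(=O)[C:5]1=[CH:6]/[CH:10]=[CH:3]\[CH2:1][CH2:8]/[CH:9]=[CH:7]\1`. Now read along the chain. C1-C3, C10-C6, C5-C7 and C9-C8 each drop to a single bond. C3-C10, C6-C5 and C7-C9 each rise to a double bond. Does any atom part from its neighbour? Look again, and you will find that none does. The ester group stays on C5. The product is a ring of eight carbon atoms.

So what do you need to ask? How high is the saddle point above the starting chain? Where does the count of that height begin? How far does the number move when you change the method, or when you surround the molecule with a continuum?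

The step drawn here, read from left to right, is an 8 pi electrocyclic ring closure of an octatetraene. The barrier is counted from the lowest conformer of the tetraene; the reactant end of the computed path is a coiled form of the chain that lies above that conformer, so a height counted from that end is smaller and is not the barrier of the reaction.

Now for the energies: here the level is ωB97M-V/def2-TZVP//B3LYP-D3(BJ)/def2-SVP in the gas phase, energies are told in electronic energy and a barrier is measured from the reactant at its lowest located minimum, save where something else is named. The tetraene faces a 17.0 kcal/mol barrier in electronic energy above the reactant at its lowest located minimum at ωB97M-V/def2-TZVP//B3LYP-D3(BJ)/def2-SVP in the gas phase.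

Where else can the count begin? You can start at the minimum at the reactant end of the path. Here the calculation shows a 6.2 kcal/mol barrier in electronic energy above the minimum at the reactant end of the path at ωB97M-V/def2-TZVP//B3LYP-D3(BJ)/def2-SVP in the gas phase.

Now hold the geometries still and change the method. What does the height do? The barrier in electronic energy above the reactant at its lowest located minimum in the gas phase, always with the saddle point and the minima on both sides as optimised at B3LYP-D3(BJ)/def2-SVP, comes to 11.4 kcal/mol at B3LYP-D3(BJ)/def2-SVP, 13.8 kcal/mol at B3LYP/6-31G(d), 12.9 kcal/mol at B3LYP-D3(BJ)/def2-TZVP, 11.8 kcal/mol at PBE0-D3(BJ)/def2-TZVP and 17.0 kcal/mol at ωB97M-V/def2-TZVP. Next, set three of these against the level of the geometry itself. Take one comparison: from B3LYP-D3(BJ)/def2-SVP to B3LYP/6-31G(d)//B3LYP-D3(BJ)/def2-SVP the barrier, counted from the reactant at its lowest located minimum, rises by 2.4 kcal/mol; both barriers are in electronic energy in the gas phase. Then, from B3LYP-D3(BJ)/def2-SVP to B3LYP-D3(BJ)/def2-TZVP//B3LYP-D3(BJ)/def2-SVP the barrier, counted from the reactant at its lowest located minimum, rises by 1.5 kcal/mol; both barriers are in electronic energy in the gas phase. And the third: from B3LYP-D3(BJ)/def2-SVP to PBE0-D3(BJ)/def2-TZVP//B3LYP-D3(BJ)/def2-SVP the barrier, counted from the reactant at its lowest located minimum, moves by 0.4 kcal/mol: the two values count as about the same; both barriers are in electronic energy in the gas phase.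

Now surround the molecule with a continuum. What does that do to the count? The barrier, counted from the reactant at its lowest located minimum, moves by 0.3 kcal/mol on the way from the gas phase into a conductor-like polarizable continuum model of acetonitrile, at B3LYP-D3(BJ)/def2-SVP, in electronic energy: the two values count as about the same. In the second model, the barrier, counted from the reactant at its lowest located minimum, moves by 0.4 kcal/mol on the way from the gas phase into the SMD (solvation model based on density) continuum model of acetonitrile, at B3LYP-D3(BJ)/def2-SVP, in electronic energy: the two values count as about the same. Switch the solvent, and the barrier, counted from the reactant at its lowest located minimum, moves by 0.2 kcal/mol on the way from the gas phase into a conductor-like polarizable continuum model of toluene, at B3LYP-D3(BJ)/def2-SVP, in electronic energy: the two values count as about the same. With its second model, the barrier, counted from the reactant at its lowest located minimum, moves by 0.4 kcal/mol on the way from the gas phase into the SMD (solvation model based on density) continuum model of toluene, at B3LYP-D3(BJ)/def2-SVP, in electronic energy: the two values count as about the same.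

Where does the step lead? The step has a reaction energy that comes to -24.0 kcal/mol in electronic energy between the minima at the two ends of the path at B3LYP-D3(BJ)/def2-SVP in the gas phase. The path shows a reaction energy that comes to -26.6 kcal/mol in electronic energy between the minima at the two ends of the path at ωB97M-V/def2-TZVP//B3LYP-D3(BJ)/def2-SVP in the gas phase.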